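`FC(F)(F)[C:6]#[N+:4][O-:9].O=C/[CH:7]=[CH:2]/C(F)(F)F>>O=C[C@@H:7]1[C:6](C(F)(F)F)=[N:4][O:9][C@H:2]1C(F)(F)F`

`FC(F)(F)[C:6]#[N+:4][O-:9].CO/[CH:2]=[CH:7]/C=O>>CO[C@H:2]1[O:9][N:4]=[C:6](C(F)(F)F)[C@@H:7]1C=O`

The two reactions drawn here belong to one class: read from left to right, each is a 1,3-dipolar cycloaddition of a nitrile oxide to an alkene.

One group separates the two drawings: the trifluoromethyl member carries a trifluoromethyl group on C2 of the alkene, and the methoxy member carries a methoxy group on that same atom. The rest of the starting material is common to both. The nitrile oxide is one and the same molecule in each case: a three-atom chain of C6, N4 and O9, with a trifluoromethyl group on C6, a positive charge on N4 and a negative charge on O9. The alkene is a two-carbon unit drawn trans. C7 holds an aldehyde group and a hydrogen, and C2 holds the changed group and a hydrogen.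

Two bonds form in both reactions: C6-C7 and O9-C2. No bond breaks. C7-C2 drops to a single bond, and C6-N4, drawn triple in the nitrile oxide, is drawn double in the product. The changed group therefore sits directly on a reacting atom, one that takes on a new bond to O9. The aldehyde group stays untouched on C7.

Each product is a neutral ring of five atoms, running C7, C6, N4, O9, C2, with the ring oxygen bonded to the ring nitrogen. C7 and C2 are drawn as stereocentres in both products.

A barrier means, for both members, the height above the separated molecules; both kinds of energy are computed on one set of geometries, optimised at B3LYP-D3(BJ)/def2-SVP, with the harmonic frequencies from there; two barriers that lie 1.0 kcal/mol or less apart count as too close to call; the level and the medium stay the same throughout: B3LYP-D3(BJ)/def2-SVP, in the gas phase; 298.15 K and 1 atm, ideal gas, are the conditions of the free energies; at the saddle point the two molecules move as one: of two molecules' translation and rotation only one molecule's is left, and the free energy counts that loss where the electronic energy does not.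

In electronic energy the calculation gives 6.8 kcal/mol for the trifluoromethyl member and 6.5 kcal/mol for the methoxy member; at 0.3 kcal/mol apart the two are too close to call.

The trifluoromethyl member's barrier stands at 20.5 kcal/mol and the methoxy member's at 19.2 kcal/mol in free energy, a gap of 1.3 kcal/mol with the methoxy member as the lower.

From electronic energy to free energy the trifluoromethyl member's barrier moves by +13.7 kcal/mol and the methoxy member's by +12.7 kcal/mol; the methoxy member's barrier less the trifluoromethyl member's makes a gap of -0.3 kcal/mol before the change and of -1.3 kcal/mol after, a move of 1.0 kcal/mol.

With 781 pairs of 884 reactions of this class counted, 13.0 kcal/mol is the median size of a barrier's move and 0.4 kcal/mol that of a gap's; eight of ten gaps move by 0.8 kcal/mol or less; among the 445 pairs with a called gap in electronic energy the order is the same in free energy for 367, the other way round for none and too close to call for 78; this pair is among those counted.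

Should a further pair of this class come up, the estimate of the gap in free energy is the gap in electronic energy, to within 0.8 kcal/mol in eight cases of ten; against a gap's 0.4 kcal/mol, a barrier's own median move is 13.0 kcal/mol: twice as much or more; the 0.8 kcal/mol comes from the spread of the gaps' moves and says nothing of the error of the harmonic treatment.

With 1.0 kcal/mol, the move of this pair's gap lies beyond the allowance of 0.8 kcal/mol; in electronic energy the two are too close to call; in free energy the methoxy member has the lower barrier.

How often such an estimate holds was counted on some computed cases of the class; for further cases it may hold less often.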